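Bonds to make in `[CH:5]#[N+:1][CH2-:4].COC(=O)c1ccc([C:9]#[C:7]C)cc1>>COC(=O)c1ccc([C:9]2=[C:7](C)[CH:5]=[N:1][CH2:4]2)cc1`: C5-C7 and C4-C9, with none drawn as breaking. The step drawn here, read from left to right, is a 1,3-dipolar cycloaddition of a nitrile ylide to an alkyne.

The ylide `[CH:5]#[N+:1][CH2-:4]` is a chain of three heavy atoms. C5 carries one hydrogen and is triple-bonded to N1, the atom with the formal plus charge. N1 is singly bonded to C4, a methylene carbon with the formal minus charge. The alkyne `C[C:7]#[C:9]c1ccc(C(=O)OC)cc1` has its triple bond between C7 and C9, and the two carbons are substituted differently. C7 bears a methyl group. C9 bears a benzene ring, and that ring carries a methyl ester group para to the alkyne.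

The two ends of the ylide are the atoms that join the alkyne: C5 bonds to C7, the methyl-bearing carbon, and C4 bonds to C9, the aryl-bearing carbon. C7-C9 drops to a double bond. The triple bond between C5 and N1 becomes a double bond, and both formal charges are gone. New in the product `COC(=O)c1ccc([C:9]2=[C:7](C)[CH:5]=[N:1][CH2:4]2)cc1` is a neutral five-membered ring holding one nitrogen and four carbons, with C4 now a ring methylene attached to C9 and C5 a ring carbon attached to C7.

The geometries come from B3LYP-D3(BJ)/def2-SVP; the barriers, electronic energies in the gas phase, count from the separated molecules. 13.7 kcal/mol at B3LYP/def2-SVP, 7.0 kcal/mol at B3LYP-D3(BJ)/def2-SVP: this step's barrier moves by -6.7 kcal/mol between the two. Eight of ten of the 143 steps of its class computed alike show a move between -9.1 kcal/mol and -5.2 kcal/mol, with a median of -6.3 kcal/mol: this step lies inside that span. For a next step of this class computed alike: add the class's median to the barrier at B3LYP/def2-SVP and allow for 2.8 kcal/mol: in eight of ten or more of these steps the sum lay that near the barrier at B3LYP-D3(BJ)/def2-SVP. This step's own barriers, 13.7 kcal/mol at B3LYP/def2-SVP and 7.0 kcal/mol at B3LYP-D3(BJ)/def2-SVP, differ by 6.7 kcal/mol; with the median added the sum reads 7.4 kcal/mol and misses by 0.4 kcal/mol: within the allowance. This step is one of the 143 steps counted.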